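`CC(C)[C:6](=[CH2:1])[CH2:4][N+:7](C)(C)[O-:9]`

Two methyl groups and an oxygen, O9, sit on N7, and the methylene carbon C4 links that nitrogen to the alkene carbon C6 in the reaction before you: `CC(C)[C:6](=[CH2:1])[CH2:4][N+:7](C)(C)[O-:9]>>CC(C)[C:6]([CH2:1][O:9][N:7](C)C)=[CH2:4]`. The step drawn here, read from left to right, is a [2,3]-Meisenheimer rearrangement of an allylic amine oxide. What else is on the reactant? C6 carries an isopropyl group and a double bond to the methylene end C1, which has two hydrogens. N7 bears a formal positive charge and O9 a formal negative charge. And the product? It has no formal charge. O9 has two bonds, one to C1 and one to N7, and N7 has three. C1 is a methylene group between O9 and C6, and C4 is the methylene end of the alkene. Which bonds change between the two? C1-O9 forms and C4-N7 breaks. C6-C4 rises to a double bond, and C1-C6 drops to a single bond. Every barrier is taken from the reactant at its lowest located minimum; every barrier here is an electronic energy at B3LYP-D3(BJ)/def2-SVP; the geometries are those optimised in the gas phase, and a solvent model enters by single-point energies on them. This step has a barrier of 14.3 kcal/mol in the gas phase and one of 18.7 kcal/mol in a conductor-like polarizable continuum model of acetonitrile: a change of +4.4 kcal/mol. Across the 91 steps counted in this class, the median of the shifts is +4.3 kcal/mol, and +2.1 kcal/mol to +5.6 kcal/mol is the span of eight in ten; this step, itself counted, lies within that span. Turning to a further step of this class, the barrier in the gas phase plus 4.3 kcal/mol serves as the estimate of the one in the conductor-like model of acetonitrile; the margin that goes with the estimate is 2.2 kcal/mol, the farthest that the span runs from its median; the margin speaks of the shift alone and leaves open whether the continuum model is right; at 2.2 kcal/mol the margin is over half of the median's 4.3 kcal/mol: the rule says which way the barrier shifts rather than how far. With this step's own numbers the rule reads 14.3 kcal/mol plus 4.3 kcal/mol, or 18.6 kcal/mol, while the conductor-like model of acetonitrile gives 18.7 kcal/mol; the gap, 0.1 kcal/mol, lies inside the margin; the barrier in the gas phase, left as it is, lies 4.4 kcal/mol from the value computed in the conductor-like model of acetonitrile. With the geometries unchanged, a better level, ωB97M-V/def2-TZVP, gives this step a gas-phase barrier of 25.0 kcal/mol.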